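`CCC[NH2+:4][BH3-:8].C1CC1[N:5]=[CH2:9]>>CCC[NH:4][BH2:8].C1CC1[NH:5][CH3:9]`

`C1CC1[NH2+:4][BH3-:8].C1CC1[N:5]=[CH2:9]>>C1CC1[NH:4][BH2:8].C1CC1[NH:5][CH3:9]`

One class holds both reactions shown: taken from left to right as drawn, either one is a transfer of two hydrogens from an amine borane to an imine.

The propyl member and the cyclopropyl member have the same imine on the left-hand side: N5 carries a cyclopropyl group and is doubly bonded to the methylene carbon C9. Beside the imine stands an amine borane, in which N4 bears H4 and is bonded to B8, and B8 bears H8. The drawing gives N4 a formal plus charge and B8 a formal minus charge. The right-hand side of each reaction holds two uncharged molecules. One is a secondary amine, in which N5 bears the former H4 and C9 is a methyl carbon bearing the former H8. The other contains N4 bonded to B8. The right-hand side has two bonds that the left-hand side lacks, H4-N5 and H8-C9. Two bonds are gone, H4-N4 and B8-H8, and C9-N5 drops to a single bond. The one group changed from one member to the other is the substituent on N4: a propyl group in the propyl member, a cyclopropyl group in the cyclopropyl member. On both sides that group sits directly on N4, an atom whose bond to H4 breaks, and on the right-hand side it stands in the molecule that contains B8.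

Lower means more negative or less positive, and a lower member is named only where the two differ by more than 1.0 kcal/mol; the reaction energies compared are electronic ones, from the single level B3LYP-D3(BJ)/def2-SVP; a reaction energy is, for both members, the difference between the separate, relaxed molecules of the two sides, left-hand side subtracted from right-hand side; the same structures, those optimised in the gas phase, are used in both media.

In the gas phase, -28.8 kcal/mol is computed as the reaction energy of the propyl member, -29.4 kcal/mol as that of the cyclopropyl member; neither is named as the lower, since 0.6 kcal/mol is too close to call.

The reaction energies in a conductor-like polarizable continuum model of toluene are -23.3 kcal/mol (the propyl member) and -24.8 kcal/mol (the cyclopropyl member); the cyclopropyl member's reaction energy is the lower of the two, by 1.5 kcal/mol.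

The cyclopropyl member's reaction energy less the propyl member's equals the energy of an exchange on paper, in which the cyclopropyl member's reaction runs forwards and the propyl member's backwards.

From the gas phase to the conductor-like model of toluene, +5.5 kcal/mol is the shift of the propyl member's reaction energy and +4.6 kcal/mol that of the cyclopropyl member's; the difference was -0.6 kcal/mol and becomes -1.5 kcal/mol: a change of 0.9 kcal/mol.

For 151 counted pairs from 125 reactions of the class, the median shift of a reaction energy is 6.0 kcal/mol in size, the median change of a difference 0.3 kcal/mol; eight in ten differences change by 0.6 kcal/mol or less; ranking is possible in the gas phase for 95 pairs: in the conductor-like model of toluene the ranking comes out the same in 93, opposite in none, too close to call in 2; the pairs counted for the class include this pair.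

For a pair of the class that was not counted, take the difference in the conductor-like model of toluene to be its value in the gas phase: within 0.6 kcal/mol of that value eight times out of ten; in 93 of the 95 ranked pairs the lower member stays the same; for a single reaction energy the median shift is 6.0 kcal/mol: at least twice a difference's 0.3 kcal/mol; the accuracy of the continuum model is not what these counts test.

In this pair the difference changes by 0.9 kcal/mol, outside the rule's 0.6 kcal/mol; in the gas phase no lower member can be named, while in the conductor-like model of toluene the cyclopropyl member lies lower.

How often such an estimate holds was counted on some computed cases of the class; for further cases it may hold less often.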